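Two bonds have to break in `O=[C:4]1[CH2:5][C@:9](c2ccccc2)(C2CCC2)[O:2]1>>O=[C:4]=[O:2].c1ccc([C:9](C2CCC2)=[CH2:5])cc1`, C5-C4 and C9-O2, and no pair of atoms that stands apart in the reactant has to be joined. As drawn, from left to right, this step is a loss of carbon dioxide from a beta-lactone ([2+2] cycloreversion to an alkene).

The reactant is a four-membered ring of C4, C5, C9 and O2, and the ester group lies within that ring. C4 is the carbonyl carbon: it carries an exocyclic oxygen without a label and has single bonds to the ring oxygen O2 and to C5. C5 is a methylene carbon, with two hydrogens and no other substituent, and it links C4 to C9. O2 links C4 to C9 on the other side of the ring. C9 is a quaternary stereocentre, and its four bonds go to O2, C5, a phenyl group and a cyclobutyl group. The cyclobutyl group is a second four-membered ring, and none of its bonds changes in this step; the same is true of the phenyl ring.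

C5-C4 and C9-O2 are opposite edges of the lactone ring, so their loss cuts the ring into two pairs of atoms, C4 with O2 and C5 with C9. O2-C4 rises to a double bond, and C4 now bears two doubly bonded oxygens in carbon dioxide, `O=C=O`. C5-C9 rises to a double bond in the alkene `[CH2:5]=[C:9](c1ccccc1)C1CCC1`, where C5 is a terminal methylene and C9, the stereocentre of the reactant, now bears the phenyl and cyclobutyl groups on that double bond.

Counted from the reactant at its lowest located minimum: electronic energies, gas phase, geometries from B3LYP-D3(BJ)/def2-SVP throughout. The barrier of this step: 38.1 kcal/mol at M06-2X/def2-TZVP; 37.8 kcal/mol at ωB97M-V/def2-TZVP; the move, -0.3 kcal/mol. Its class, 166 steps computed alike, has a median of -0.6 kcal/mol for that change, with eight of ten from -1.2 kcal/mol to 0.0 kcal/mol: this step lies inside that span. Add the class's median to a barrier at M06-2X/def2-TZVP: in eight of ten or more of these steps the sum lay within 0.6 kcal/mol of the barrier at ωB97M-V/def2-TZVP; on a next step of the class allow for as much. For this step the sum is 37.5 kcal/mol and the barrier at ωB97M-V/def2-TZVP 37.8 kcal/mol: 0.3 kcal/mol apart, within the allowance.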